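`C=CC/[N+:9]([O-:7])=[CH:6]/c1ccccc1.C[C:8]#[CH:5]`

Five reacting atoms form the ring in which the bonds change: C6, N9 and O7 on one partner, C5 and C8 on the other. The reaction as drawn is `C=CC/[N+:9]([O-:7])=[CH:6]/c1ccccc1.C[C:8]#[CH:5]>>C=CC[N:9]1[O:7][CH:5]=[C:8](C)[C@H:6]1c1ccccc1`. The step drawn here, read from left to right, is a 1,3-dipolar cycloaddition of a nitrone to an alkyne. The nitrone `C=CC/[N+:9]([O-:7])=[CH:6]/c1ccccc1` has a chain of three carbon atoms ending in a terminal alkene on N9, which carries the formal positive charge. O7, bonded to N9, carries the formal negative charge. C6 is joined to N9 by a double bond and bears a phenyl group and one hydrogen. In the alkyne `[CH:5]#[C:8]C`, C5 and C8 are joined by a triple bond; C5 bears a hydrogen and C8 the methyl group. The drawing fixes the connections: two bonds form, C6-C8 and O7-C5, each between an end of the nitrone's three-atom unit and an end of the alkyne. C6-N9 drops to a single bond, and C8-C5 remains as a double bond between the carbon atoms that bear the hydrogen and the methyl group. The product `C=CC[N:9]1[O:7][CH:5]=[C:8](C)[C@H:6]1c1ccccc1` contains a five-membered ring of one nitrogen, one oxygen and three carbon atoms; the phenyl group stays on a ring carbon next to the nitrogen, and the methyl group on the neighbouring ring carbon. The nitrogen keeps its chain. The structures leave the energies and the place of the transition state open. Unless the sentence names something else, read every energy as electronic energy at B3LYP-D3(BJ)/def2-SVP in the gas phase and every barrier as measured from the complex of the two partners. Bond orders are Wiberg bond orders in the IAO basis. In the calculation, the pairs to watch along the path are C6-C8 and O7-C5: at 24% of the stretch of the path in which the bonds change, the electronic energy at B3LYP-D3(BJ)/def2-SVP in the gas phase is 16.3 kcal/mol above the complex of the two partners, with C6-C8 at 2.41 Å (bond order 0.16), O7-C5 at 2.19 Å (0.20). Where does the transition state lie? The transition state lies at 40% of the stretch of the path in which the bonds change. How high is the barrier? The calculation gives a barrier of 19.2 kcal/mol in electronic energy above the complex of the two partners at B3LYP-D3(BJ)/def2-SVP in the gas phase. Beside it stands a barrier of 21.8 kcal/mol in electronic energy above the complex of the two partners at ωB97M-V/def2-TZVP//B3LYP-D3(BJ)/def2-SVP in the gas phase. How far have the two forming bonds come at the transition state? At the transition state the two forming bonds stand, on average, at 33% of their change in bond order; under 40% counts as early and over 60% as late, so it is early; the per cent of the stretch measures something else, the place on the way. Along the path the bonds change in one stage. On the descent from the saddle point, the distances to read are again C6-C8 and O7-C5: at 50% of the stretch of the path in which the bonds change, the electronic energy at B3LYP-D3(BJ)/def2-SVP in the gas phase is 17.7 kcal/mol above the complex of the two partners, with C6-C8 at 2.11 Å (bond order 0.46), O7-C5 at 1.93 Å (0.49). At 50% of that stretch the path is not yet at its end: the energy there lies 54.5 kcal/mol above the minimum at the product end of the path. The calculation assigns the step a reaction energy of -36.8 kcal/mol in electronic energy between the minima at the two ends of the path at B3LYP-D3(BJ)/def2-SVP in the gas phase.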